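What can be read off the drawing alone? The reactant `C=[C:2]=[CH:5][CH2:7][CH2:1][CH:9]=[CH2:3]` carries an allene at one end of the chain and a plain vinyl group at the other. C2 is the middle carbon of the allene, with an unlabelled methylene on one side and C5 on the other. C5 is joined to the methylene C7, C7 to the methylene C1, C1 to C9, and C9 to the terminal methylene C3. Counted round, C2, C5, C7, C1, C9 and C3 make a ring of six reacting atoms, and the transition state has the chair shape. In the product `C=[C:2]([CH:5]=[CH2:7])[CH2:3][CH:9]=[CH2:1]` the bond C2-C3 forms and C7-C1 breaks. C5-C7 rises to a double bond, and so does C1-C9. C2-C5 drops to a single bond, and so does C9-C3. The unlabelled methylene keeps its double bond to C2, so the product holds a conjugated diene with an allyl arm on C2.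

What would one expect from this, with no number at hand? The forecaster reasoned that turning cumulated double bonds into a conjugated diene should release much energy. It reasoned that such a driving force should make the barrier low and the transition state early. The forecaster thought that the allene end would cost little to distort. The forecaster reasoned that a cyclic shift of six carbons would run in one stage, with no intermediate. The forecaster expected C2-C3 to change before C7-C1.

Each of these needs a number, and a number needs its terms. On the energies, the level is B3LYP-D3(BJ)/def2-SVP in the gas phase and the energies are given in electronic energy, unless something else is named; a barrier is counted from the minimum at the reactant end of the path. On the bonds, the bond orders are of Wiberg's kind, in the IAO basis and the charges are IAO charges.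

Where do the two sigma bonds stand in the middle of the bond-changing stretch? The calculation finds that at 50% of the stretch of the path in which the bonds change the electronic energy at B3LYP-D3(BJ)/def2-SVP in the gas phase is 29.2 kcal/mol above the minimum at the reactant end of the path, with C2-C3 at 1.74 Å (bond order 0.71), C7-C1 at 1.78 Å (0.66). What to look at next is the far end, where C3 should sit bonded to C2 and the two methylene carbons should have parted. There the calculation finds that at 98% of that stretch the energy is 4.7 kcal/mol, with C2-C3 at 1.55 Å (bond order 0.95), C7-C1 at 2.52 Å (0.06).

How high is the top? The calculation gives a barrier of 29.7 kcal/mol in electronic energy above the minimum at the reactant end of the path at B3LYP-D3(BJ)/def2-SVP in the gas phase. With the same geometry, the second level gives a barrier of 35.1 kcal/mol in electronic energy above the minimum at the reactant end of the path at ωB97M-V/def2-TZVP//B3LYP-D3(BJ)/def2-SVP in the gas phase. On the height, the blind forecast of 26.0 kcal/mol for the barrier in electronic energy above the minimum at the reactant end of the path at B3LYP-D3(BJ)/def2-SVP in the gas phase came out 3.7 kcal/mol too low.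

Where on the path does the top lie? By the calculation, the transition state lies at 44% of the stretch of the path in which the bonds change. On its position, the blind forecast that the transition state would be early does not hold: judged by how far the bond changes have come, the transition state is central.

Which sigma bond moves when? According to the calculation, C2-C3 reaches half of its change at 38% of the stretch of the path in which the bonds change, whereas C7-C1 reaches half of its change at 59% of that stretch. On the sequence, the blind forecast that C2-C3 would change before C7-C1 along the path holds: along the path C7-C1 lags behind C2-C3.

Is there any break in the course of the path? On its shape, the forecast that the path would run in one stage holds: along the path the bonds change in one stage.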